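As drawn, `Br[c:3]1[cH:1][cH:9]o[cH:4]1.O=[N+]([O-])/[CH:5]=[CH:8]/C1CC1>>O=[N+]([O-])[C@@H:5]1[C@@H:9]2O[C@@H:4]([C:3](Br)=[CH:1]2)[C@H:8]1C1CC1` puts a bromine on C3 of the five-membered ring, and C3 is bonded to C4, one of the two ring carbons that carry the oxygen. The other such carbon, C9, has C1 as its ring neighbour and no substituent. On the alkene, the nitro group sits on C5 and the cyclopropyl group on C8. The bonds C9-C5 and C4-C8 form. In the drawn product C1-C3 rises to a double bond, while C3-C4, C9-C1 and C5-C8 each drop to a single bond, and the ring oxygen bridges C4 and C9.

The step drawn here, read from left to right, is a Diels-Alder reaction.

The forecaster reasoned that the nitro group on C5 would lower the empty orbital of the alkene and that the step would speed up. It expected the cyclopropyl group on C8 and the bromine on C3 to blunt that help slightly. The forecaster thought that the oxygen-containing ring would have to surrender its stabilisation at a transition state with two partly formed bonds. The forecaster concluded that these opposing effects would fix the height of the barrier. The forecaster reasoned that two sigma bonds would replace two pi bonds. It expected the lost ring stabilisation and the oxygen bridge to eat into that gain, leaving a negative reaction energy.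

To put numbers on these questions, a convention is needed: the level is ωB97M-V/def2-TZVP//B3LYP-D3(BJ)/def2-SVP in the gas phase, the energies are given in electronic energy and a barrier is counted from the separated molecules, unless something else is named. On that convention the calculation arrives at a 19.2 kcal/mol barrier at ωB97M-V/def2-TZVP//B3LYP-D3(BJ)/def2-SVP in the gas phase, in electronic energy, above the separated molecules. The blind forecast of 21.0 kcal/mol for the barrier in electronic energy above the separated molecules at ωB97M-V/def2-TZVP//B3LYP-D3(BJ)/def2-SVP in the gas phase came out 1.8 kcal/mol too high, which counts as a hit.

This is one number among several for the same saddle point. Adding the zero-point term yields a 20.4 kcal/mol barrier at ωB97M-V/def2-TZVP//B3LYP-D3(BJ)/def2-SVP in the gas phase, in electronic energy with zero-point energy, above the separated molecules. The next kind of energy brings a 19.8 kcal/mol barrier at ωB97M-V/def2-TZVP//B3LYP-D3(BJ)/def2-SVP in the gas phase, in enthalpy, above the separated molecules. Passing to free energy, the computed value is a 34.2 kcal/mol barrier at ωB97M-V/def2-TZVP//B3LYP-D3(BJ)/def2-SVP in the gas phase, in free energy (harmonic, 1 atm), above the separated molecules. Treating the low modes differently gives a 34.8 kcal/mol barrier at ωB97M-V/def2-TZVP//B3LYP-D3(BJ)/def2-SVP in the gas phase, in free energy (low modes after Grimme, 1 atm), above the separated molecules.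

The standard state of a dissolved species is a concentration of a mole per litre, in place of a gas at a pressure of an atmosphere. With the harmonic treatment, that state leads to a 32.3 kcal/mol barrier at ωB97M-V/def2-TZVP//B3LYP-D3(BJ)/def2-SVP in the gas phase, in free energy (harmonic, 1 M), above the separated molecules. With the low modes after Grimme, it leads to a 32.9 kcal/mol barrier at ωB97M-V/def2-TZVP//B3LYP-D3(BJ)/def2-SVP in the gas phase, in free energy (low modes after Grimme, 1 M), above the separated molecules.

The count also has a second possible zero, the complex that the two partners form at the reactant end of the path. From there the calculation has a 25.3 kcal/mol barrier at ωB97M-V/def2-TZVP//B3LYP-D3(BJ)/def2-SVP in the gas phase, in electronic energy, above the complex of the two partners. In free energy, the same zero gives a 27.7 kcal/mol barrier at ωB97M-V/def2-TZVP//B3LYP-D3(BJ)/def2-SVP in the gas phase, in free energy (low modes after Grimme, 1 M), above the complex of the two partners.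

The step leads on to the bridged product. The path closes with a reaction energy of -9.7 kcal/mol at ωB97M-V/def2-TZVP//B3LYP-D3(BJ)/def2-SVP in the gas phase, in electronic energy, between the minima at the two ends of the path. The geometry method shows a reaction energy of -3.2 kcal/mol at B3LYP-D3(BJ)/def2-SVP in the gas phase, in electronic energy, between the minima at the two ends of the path. The two sides as separate molecules show a reaction energy of -15.8 kcal/mol at ωB97M-V/def2-TZVP//B3LYP-D3(BJ)/def2-SVP in the gas phase, in electronic energy, between the separate, relaxed molecules of the two sides. The blind forecast of -9.0 kcal/mol for the reaction energy in electronic energy between the separate, relaxed molecules of the two sides at ωB97M-V/def2-TZVP//B3LYP-D3(BJ)/def2-SVP in the gas phase came out 6.8 kcal/mol too high. This step's numbers are for its exo transition state, which lies above the endo one.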